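`C/[CH:8]=[CH:5]/Cl.C[C:10](=[O:6])[O:9][OH:1]>>C[C@H:8]1[C@H:5](Cl)[O:1]1.C[C:10]([OH:6])=[O:9]`

`C/[CH:8]=[CH:5]/Cl.FC(F)(F)[C:10](=[O:6])[O:9][OH:1]>>C[C@@H:8]1[C@@H:5](Cl)[O:1]1.FC(F)(F)[C:10]([OH:6])=[O:9]`

The two reactions shown share their class: either one, taken from left to right as drawn, is an epoxidation of an alkene by a peracid (the Prilezhaev reaction).

The change between the two: the group on C10, a methyl group in the methyl member and a trifluoromethyl group in the trifluoromethyl member. Left-hand side of each: the alkene, with a double bond between C8 and C5, a methyl group on C8 and a chlorine on C5, plus the peracid, where C10 carries O6 as a double bond and O9 as a single bond, O9 carries O1, and O1 carries H1. Right-hand side of each: an epoxide, a three-membered ring with one oxygen in it, plus a carboxylic acid. New bonds on the right: C8-O1 and C5-O1, which close the ring, and H1-O6. Gone: O1-H1 and O1-O9. C8-C5 drops to a single bond, C10-O6 drops to a single bond, and O9-C10 rises to a double bond. The changed group on the left-hand side: directly on C10, an atom whose bonds change, two bonds from O6 and O9, three from O1, in a separate molecule from C8 and C5. On the right-hand side: on C10 of the acid, in a separate molecule from the epoxide ring.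

A reaction energy is, for both members, the difference between the separate, relaxed molecules of the two sides, left-hand side subtracted from right-hand side; what is compared throughout is the electronic reaction energy in the gas phase; reaction energies are ranked with their signs, the more negative being the lower, and not ranked at 1.0 kcal/mol or less apart; reactants and products keep the structures optimised at B3LYP-D3(BJ)/def2-SVP, at whichever level their energy is computed.

At B3LYP/def2-SVP the reaction energy of the methyl member is -49.8 kcal/mol and that of the trifluoromethyl member -53.4 kcal/mol: the trifluoromethyl member is lower in reaction energy by 3.6 kcal/mol.

The methyl member's reaction energy at B3LYP-D3(BJ)/def2-SVP amounts to -49.7 kcal/mol, the trifluoromethyl member's to -53.3 kcal/mol; the difference comes to 3.6 kcal/mol, and the lower value belongs to the trifluoromethyl member.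

Run the trifluoromethyl member's reaction forwards and the methyl member's backwards, on paper: the energy of that exchange is the trifluoromethyl member's reaction energy less the methyl member's.

As the level changes, the methyl member's reaction energy shifts by +0.1 kcal/mol, the trifluoromethyl member's by +0.1 kcal/mol: the difference stays at -3.6 kcal/mol, the same to the tenth.

In this class, where 570 pairs of 412 reactions are counted, signs aside, the median is 0.1 kcal/mol for a reaction energy's shift and 0.1 kcal/mol for a difference's change, and 0.2 kcal/mol bounds the change in eight pairs out of ten; for the 315 pairs that can be ranked at B3LYP/def2-SVP, the ranking at B3LYP-D3(BJ)/def2-SVP is the same in 309, reversed in none and too close to call in 6; this pair was itself counted.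

Given a further pair from this class, take the difference as it stands at B3LYP/def2-SVP and use that value at B3LYP-D3(BJ)/def2-SVP: eight pairs out of ten stay within 0.2 kcal/mol; the ranking is kept in 309 of 315 ranked pairs; in this class one reaction energy alone shifts no more than a difference changes: 0.1 kcal/mol against 0.1 kcal/mol in the median; the counts compare one setting with the other and give no verdict on either level.

The rule holds exactly here: the difference is the same to the tenth at both settings; the trifluoromethyl member stays the lower member, at B3LYP/def2-SVP and at B3LYP-D3(BJ)/def2-SVP.

How often such an estimate holds was counted on some computed cases of the class; for further cases it may hold less often.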